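Which bonds are made and broken in `COC(=O)C[C:6]#[N+:2][S-:7].CO/[CH:1]=[CH:4]/C>>COC(=O)C[C:6]1=[N:2][S:7][C@H:1](OC)[C@H:4]1C`?

Two new bonds have to be made, C6-C4 and S7-C1; C4-C1 drops to a single bond, and C6-N2 is drawn triple on the left and double on the right. The step drawn here, read from left to right, is a 1,3-dipolar cycloaddition of a nitrile sulfide to an alkene. In the nitrile sulfide `COC(=O)C[C:6]#[N+:2][S-:7]`, C6 is triply bonded to N2, which bears a formal positive charge and is singly bonded to S7, which bears a formal negative charge. C6 also carries a methylene carbon, and that carbon holds a methyl ester group. The alkene `C/[CH:4]=[CH:1]/OC` has its double bond between C1 and C4: C1 bears a methoxy group and one hydrogen, C4 a methyl group and one hydrogen, and the methoxy and methyl groups are drawn trans across that bond. The product `COC(=O)C[C:6]1=[N:2][S:7][C@H:1](OC)[C@H:4]1C` is a five-membered ring of C6, N2, S7, C1 and C4, with no formal charge at N2 or S7. C1 and C4 are drawn as stereocentres in it.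

Nothing was optimised in a solvent model: the gas-phase geometries are kept, and the energy in such a model is computed on them as they are; barriers are told in electronic energy, at B3LYP-D3(BJ)/def2-SVP; each barrier stands above the separated molecules. For this step a barrier of 2.6 kcal/mol in the gas phase stands beside one of 4.2 kcal/mol in a conductor-like polarizable continuum model of toluene: a change of +1.6 kcal/mol. Across the 570 steps counted in this class, the median shift of the barrier is +1.4 kcal/mol; eight of ten lie between +0.9 kcal/mol and +2.3 kcal/mol; this step is one of the counted; it lies within that span. Should a further step of the class come up, add 1.4 kcal/mol to its barrier in the gas phase to estimate the one in the conductor-like model of toluene; the margin on that is 0.9 kcal/mol, the farthest that the span runs from its median; the margin is on the shift alone, not on how true the continuum model is; with 0.9 kcal/mol of margin on 1.4 kcal/mol, eight cases of ten share the sign of the shift, while its size runs from +0.9 kcal/mol to +2.3 kcal/mol. With this step's own numbers the rule reads 2.6 kcal/mol plus 1.4 kcal/mol, or 4.0 kcal/mol; in the conductor-like model of toluene the calculation finds 4.2 kcal/mol, and that leaves 0.2 kcal/mol, inside the margin; with nothing added the gap would be 1.6 kcal/mol.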